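Which bonds change when this diazo compound meets this thiocarbonyl compound, and how far does the barrier of the step depend on the kind of calculation?

Let us start with what sits on the reacting atoms in the reaction as drawn: `COC(=O)[C:6](C#N)=[N+:3]=[N-:7].CC[C:9](C)=[S:8]>>CC[C@:9]1(C)[N:7]=[N:3][C@:6](C#N)(C(=O)OC)[S:8]1`.

The step drawn here, read from left to right, is a 1,3-dipolar cycloaddition of a diazo compound to a thiocarbonyl group.

Take the diazo compound, `COC(=O)[C:6](C#N)=[N+:3]=[N-:7]`, from its carbon end. C6 carries two groups, a methyl ester group and a cyano group, and it bears no hydrogen. C6 is double-bonded to N3, and N3 is double-bonded to the terminal nitrogen, N7. The drawing puts a formal positive charge on N3 and a formal negative charge on N7.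

In the thiocarbonyl compound, `CC[C:9](C)=[S:8]`, C9 carries an ethyl group and a methyl group and is double-bonded to S8. C9 bears no hydrogen either, and S8 has no other neighbour.

Two bonds form in this step. C6-S8 joins the carbon end of the diazo compound to the sulfur, and N7-C9 joins the terminal nitrogen to the thiocarbonyl carbon. C6-N3 drops to a single bond, and S8-C9 drops to a single bond. Every atom of both molecules stays in the product.

The product, `CC[C@:9]1(C)[N:7]=[N:3][C@:6](C#N)(C(=O)OC)[S:8]1`, holds a new ring of five atoms: C6, N3, N7, C9 and S8. It is drawn with a double bond between N3 and N7 and with no formal charges. C6 now bears the cyano group, the ester group, S8 and N3, while C9 bears the ethyl group, the methyl group, S8 and N7. Each of these two carbons has four different substituents and is drawn with a defined configuration.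

Barriers from the separated molecules, in electronic energy, in the gas phase, on geometries optimised at B3LYP-D3(BJ)/def2-SVP.

17.6 kcal/mol at B3LYP/def2-SVP, 7.7 kcal/mol at B3LYP-D3(BJ)/def2-SVP: this step's barrier moves by -9.9 kcal/mol between the two.

In its class, 34 steps computed alike, the same change comes to -8.3 kcal/mol in the median and to between -9.2 kcal/mol and -6.5 kcal/mol in eight of ten: this step lies under the lower end of that span.

A next step of this class computed alike: its barrier at B3LYP/def2-SVP plus the class's median, give or take 1.8 kcal/mol, is what to expect at B3LYP-D3(BJ)/def2-SVP: it held in eight of ten or more of these steps.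

For this step too the sum came within the allowance: 9.3 kcal/mol, 1.6 kcal/mol from its barrier at B3LYP-D3(BJ)/def2-SVP; that allowance is the span's longer side: a step can lie beyond the nearer end of the span and within the allowance; taken as it is, the barrier at B3LYP/def2-SVP misses that at B3LYP-D3(BJ)/def2-SVP by 9.9 kcal/mol; this step is itself among the 34 steps counted.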